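Cyanate pair, notes to self. Read the drawing: `COc1cccc(/[CH:6]=[CH:1]\[CH2:3][O:5][C:4]#[N:8])c1>>COc1cccc([C@@H:6]([CH:1]=[CH2:3])[N:8]=[C:4]=[O:5])c1`. This is the 3-methoxyphenyl member, with the aryl ring bonded directly to C6, the alkene carbon joined to C1. The other member is `CC(C)O/[CH:6]=[CH:1]\[CH2:3][O:5][C:4]#[N:8]`, the isopropoxy member, where the oxygen of the isopropoxy group stands on C6 in place of the ring. The rest of the chain is drawn alike in both: C1, the methylene carbon C3, O5, the cyanate carbon C4 and N8 at the end. The change therefore sits directly on a reacting atom. N8-C6 forms and O5-C3 breaks. As drawn, C1-C6 drops to a single bond and C3-C1 rises to a double bond. C4-O5 rises to a double bond and N8-C4 drops to a double bond. At the transition state the reacting atoms form a ring of six atoms.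

The forecaster pictured a polar transition state with partial positive charge at C6. It reasoned that groups donating electron density into C6 should lower the barrier. The forecaster expected the isopropoxy oxygen to stabilise that charge directly. The aryl ring would lose its conjugation with the alkene as C6 turned tetrahedral. The forecaster thought the meta methoxy group would give the ring only moderate help. The forecaster concluded that the isopropoxy member would have the lower barrier, and it guessed a size for the gap.

Here the level is ωB97M-V/def2-TZVP//B3LYP-D3(BJ)/def2-SVP in the gas phase, energies are told in electronic energy and a barrier is measured from the reactant at its lowest located minimum, save where something else is named. The blind forecast that the isopropoxy member would have the lower barrier holds: the barrier in electronic energy above the reactant at its lowest located minimum at ωB97M-V/def2-TZVP//B3LYP-D3(BJ)/def2-SVP in the gas phase for the isopropoxy member, 13.1 kcal/mol, is lower than that for the 3-methoxyphenyl member, 21.2 kcal/mol. As for the size of the gap, the blind forecast of 4.0 kcal/mol for the gap by which the isopropoxy member would lie below the other, both barriers taken in electronic energy above the reactant at its lowest located minimum at ωB97M-V/def2-TZVP//B3LYP-D3(BJ)/def2-SVP in the gas phase, came out 4.1 kcal/mol too small. In the calculation, the barrier in electronic energy above the reactant at its lowest located minimum at ωB97M-V/def2-TZVP//B3LYP-D3(BJ)/def2-SVP in the gas phase of the 3-methoxyphenyl member lies 8.1 kcal/mol above that of the isopropoxy member.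

Now the transition states, one bond at a time. By bond order is meant the Wiberg bond order in the IAO basis, at B3LYP-D3(BJ)/def2-SVP. The transition state is early in both members. The varied group sits on C6. The bond closing at that carbon is N8-C6. Its length comes out like this: N8-C6 at the transition state of the 3-methoxyphenyl member, 2.56 Å, is shorter than that bond at the transition state of the isopropoxy member, 2.71 Å. Then the bond at the other side of the ring, O5-C3. The two members are about the same in the O5-C3 distance and the mean share of their change in bond order that the two forming and breaking bonds have made, all at the transition state. Each member's two bonds can also be set against each other. At the transition state of the 3-methoxyphenyl member, O5-C3 is further along than N8-C6, and at the transition state of the isopropoxy member, N8-C6 is less advanced than O5-C3. How evenly do the two bonds change? The synchronicity at the transition state of the 3-methoxyphenyl member, 0.37, is larger than that at the transition state of the isopropoxy member, 0.26.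

For the end of the step, the calculation finds that the reaction energy in electronic energy between the reactant and the product, each at its lowest located minimum at ωB97M-V/def2-TZVP//B3LYP-D3(BJ)/def2-SVP in the gas phase for the 3-methoxyphenyl member, -24.2 kcal/mol, is lower than that for the isopropoxy member, -23.0 kcal/mol. Another pair of barriers to keep in these notes: the barrier in electronic energy above the reactant at its lowest located minimum at B3LYP-D3(BJ)/def2-SVP in the gas phase for the 3-methoxyphenyl member, 16.8 kcal/mol, is higher than that for the isopropoxy member, 9.3 kcal/mol.

Does the N8-C6 distance at the transition state go along with the barrier here?

In this pair the lower barrier in electronic energy above the reactant at its lowest located minimum at ωB97M-V/def2-TZVP//B3LYP-D3(BJ)/def2-SVP in the gas phase goes with the longer N8-C6 distance at the transition state.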